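What has to be known first is what the drawing itself commits us to: `c1ccc(S[C:2]([CH:4]=[CH2:8])=[CH2:9])cc1.N#C[C:5]#[C:6]C#N>>N#C[C:5]1=[C:6](C#N)[CH2:9][C:2](Sc2ccccc2)=[CH:4][CH2:8]1`. C2 carries the phenylthio group through its sulfur and stands next to the methylene end C9. C4 bears one hydrogen and stands next to the other methylene end, C8. On the second molecule, C5 and C6 are joined by a triple bond, and each of them carries one cyano group.

As drawn, from left to right, this step is a Diels-Alder reaction with an alkyne as the dienophile.

Which bonds are at stake? C8-C5 forms and C9-C6 forms, so a six-membered ring closes, with the phenylthio group on one of its carbons. C4-C2 rises to a double bond, while C8-C4 and C2-C9 each drop to a single bond. C5-C6, triple on the left, is drawn double on the right. At the saddle point the reacting atoms form a ring of six atoms.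

Where do these structures come from? The saddle point and the minima on both sides were optimised at B3LYP-D3(BJ)/def2-SVP, and every other level here is a single point on those structures. That leaves open questions. How high is the saddle point? How much of that number belongs to the level at which it was obtained? What does a change of level do to the reaction energy?

An answer needs a convention. Unless something else is named, barriers are counted from the separated molecules and given in electronic energy, in the gas phase, at B3LYP-D3(BJ)/def2-SVP. The calculation finds a 7.6 kcal/mol barrier in electronic energy above the separated molecules at B3LYP-D3(BJ)/def2-SVP in the gas phase. Its counterpart for the whole step is a reaction energy that comes to -69.0 kcal/mol in electronic energy between the separate, relaxed molecules of the two sides at B3LYP-D3(BJ)/def2-SVP in the gas phase.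

What happens when the basis set is exchanged? This single point brings a 6.1 kcal/mol barrier in electronic energy above the separated molecules at B3LYP-D3(BJ)/6-31G(d)//B3LYP-D3(BJ)/def2-SVP in the gas phase. For the whole step it brings a reaction energy that comes to -70.1 kcal/mol in electronic energy between the separate, relaxed molecules of the two sides at B3LYP-D3(BJ)/6-31G(d)//B3LYP-D3(BJ)/def2-SVP in the gas phase. Set against B3LYP-D3(BJ)/def2-SVP, B3LYP-D3(BJ)/6-31G(d)//B3LYP-D3(BJ)/def2-SVP lowers the barrier, counted from the separated molecules, by 1.5 kcal/mol; both barriers are in electronic energy in the gas phase.

And what of another functional on that same basis set? The next single point yields an 11.2 kcal/mol barrier in electronic energy above the separated molecules at M06-2X/6-31G(d)//B3LYP-D3(BJ)/def2-SVP in the gas phase. The whole step now stands at a reaction energy that comes to -74.2 kcal/mol in electronic energy between the separate, relaxed molecules of the two sides at M06-2X/6-31G(d)//B3LYP-D3(BJ)/def2-SVP in the gas phase. Set against B3LYP-D3(BJ)/def2-SVP, M06-2X/6-31G(d)//B3LYP-D3(BJ)/def2-SVP raises the barrier, counted from the separated molecules, by 3.6 kcal/mol; both barriers are in electronic energy in the gas phase.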